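What does this step do, and how high is its barrier: `c1cccc2c1c(cc([CH2:1]OCCCCC)[nH]2)=O.c1cc2c(C(=O)[N:8](C2=O)[O:9])cc1>>O(CCCCC)[CH:1]c1[nH]c2ccccc2c(=O)c1.O=C1[N:8](C(=O)c2c1cccc2)[OH:9]`?

On seeing the structures, the forecaster thought that the oxygen radical of the phthalimide oxyl would take H1 off C1. The forecaster was shown the drawings, the changing bonds, the method and the questions, but no number. The drawing shows a hydrogen atom transfer to the phthalimide N-oxyl radical.

Let us follow that reasoning patiently. The forecaster reasoned that the new oxygen-hydrogen bond would be fairly strong, because the two carbonyl groups should withdraw electrons from the nitrogen and destabilise the oxyl. It expected C1-H1 to be doubly activated. The lone pair on the ether oxygen should stabilise the developing radical at C1, and that radical should also delocalise into the quinolone ring. The forecaster judged that C1-H1 would be weaker than the new bond, and it expected a moderately exothermic step. The forecaster argued that the electrophilic oxyl oxygen should draw electron density from the oxygen-substituted carbon, and it expected this charge transfer to lower the barrier. The forecaster reasoned that a real intrinsic barrier should remain, since the spin of the oxyl should be delocalised and reorganisation at C1 should cost energy.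

For the geometry, it expected a near-linear arrangement around the transferring hydrogen. The forecaster reasoned that a thermoneutral transfer would leave the carbon distance the longer one, because an oxygen-hydrogen bond should be intrinsically shorter. It thought that exothermicity should shift the transition state a little earlier, shortening C1-H1 and lengthening H1-O9. It expected C1-H1 to be the longer of the two at the transition state.

Now we can turn to the calculation. The measure is gas-phase electronic energy, from the complex of both partners. Coordinates and energies rest on OrbMol v2 (a neural network potential). The potential imitates ωB97M-V/def2-TZVPD. The electronic energies were corrected by a small network taught on similar steps at the potential's target DFT level.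

How high is the barrier, then? The calculation yields a 20.5 kcal/mol barrier. The blind forecast of 11.0 kcal/mol for the barrier proved 9.5 kcal/mol too low. For the step as a whole, there is a 3.2 kcal/mol reaction energy, from one end of the path to the other, with the products together as one complex. At this level, and from complex to complex, the step is uphill, so the guess of a moderately exothermic step did not hold. Only one starting conformer and arrangement of the partners was followed.

Next comes the geometry. In this step C1-H1 breaks and H1-O9 forms. Inside the phthalimide oxyl, the computed structures show N8-O9 at 1.25 Å at the reactant end of the path, then N8-O9 measuring 1.32 Å at the transition state, then N8-O9 measuring 1.37 Å at the product end of the path. On the carbon side of the hydrogen, the optimised structures have C1-H1 measuring 1.10 Å at the path's start, then C1-H1 measuring 1.30 Å at the transition state. The guess of 1.27 Å for C1-H1 proved 0.03 Å too short. On the oxygen side, there is H1-O9 measuring 0.97 Å at the product end, against H1-O9 measuring 1.26 Å at the saddle. The forecast of 1.24 Å for H1-O9 ended up 0.02 Å too short. The electronic energies include no zero-point energy, while a hydrogen moves in this step.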